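We begin at the board with the drawing itself: `COc1ccccc1[N+:8](=[CH2:3])[CH-:2]/[CH:1]=[CH:4]/C>>COc1ccccc1[N:8]1[CH2:3][C@@H:4](C)[CH:1]=[CH:2]1`. On the left, N8 carries the formal positive charge and an aryl ring with a methoxy group ortho to the nitrogen. N8 is double-bonded to C3, a bare methylene end, and singly bonded to C2, which carries the formal negative charge and one hydrogen. From C2 the chain runs on to C1, and C1 is double-bonded to C4, which bears the methyl group. On the right, C3-C4 is a new bond, and N8, C3, C4, C1 and C2 make up a five-membered ring. N8-C3 drops to a single bond, C1-C4 drops to a single bond, and C2-C1 rises to a double bond. The step drawn here, read from left to right, is a 1,5-electrocyclisation of a C-vinyl azomethine ylide.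

Two questions go on the board. How high is the saddle point on the way to C3-C4? And how far does that number differ from one level of theory to another?

We locate the saddle point and the minima on both sides at B3LYP-D3(BJ)/def2-SVP, and every other level here is a single point on those geometries. Energies are given in electronic energy at B3LYP-D3(BJ)/def2-SVP in the gas phase and a barrier is counted from the reactant at its lowest located minimum, unless something else is named. Closing C3-C4 comes, in the calculation, with a 9.4 kcal/mol barrier above the reactant at its lowest located minimum, in electronic energy at B3LYP-D3(BJ)/def2-SVP in the gas phase. For the whole step from left to right we have a reaction energy of -41.4 kcal/mol between the reactant and the product, each at its lowest located minimum, in electronic energy at B3LYP-D3(BJ)/def2-SVP in the gas phase.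

Now the geometries stay as they are and we read the energies again, one functional after another. We begin with PBE0-D3(BJ)/def2-SVP, on the basis set we started from. This single point gives an 8.3 kcal/mol barrier above the reactant at its lowest located minimum, in electronic energy at PBE0-D3(BJ)/def2-SVP//B3LYP-D3(BJ)/def2-SVP in the gas phase. The step as a whole comes to a reaction energy of -47.5 kcal/mol between the reactant and the product, each at its lowest located minimum, in electronic energy at PBE0-D3(BJ)/def2-SVP//B3LYP-D3(BJ)/def2-SVP in the gas phase. Set against B3LYP-D3(BJ)/def2-SVP, PBE0-D3(BJ)/def2-SVP//B3LYP-D3(BJ)/def2-SVP lowers the barrier, counted from the reactant at its lowest located minimum, by 1.1 kcal/mol; both barriers are in electronic energy in the gas phase.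

Next in line is that functional on the other basis set, PBE0-D3(BJ)/def2-TZVP. Here the calculation finds an 8.6 kcal/mol barrier above the reactant at its lowest located minimum, in electronic energy at PBE0-D3(BJ)/def2-TZVP//B3LYP-D3(BJ)/def2-SVP in the gas phase. From left to right we now write a reaction energy of -45.1 kcal/mol between the reactant and the product, each at its lowest located minimum, in electronic energy at PBE0-D3(BJ)/def2-TZVP//B3LYP-D3(BJ)/def2-SVP in the gas phase. Set against B3LYP-D3(BJ)/def2-SVP, PBE0-D3(BJ)/def2-TZVP//B3LYP-D3(BJ)/def2-SVP moves the barrier, counted from the reactant at its lowest located minimum, by 0.8 kcal/mol: the two values count as about the same; both barriers are in electronic energy in the gas phase.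

Our final entry is ωB97X-D/def2-SVP, another functional on the starting basis set. The saddle point now carries a 7.9 kcal/mol barrier above the reactant at its lowest located minimum, in electronic energy at ωB97X-D/def2-SVP//B3LYP-D3(BJ)/def2-SVP in the gas phase. The whole step stands at a reaction energy of -49.9 kcal/mol between the reactant and the product, each at its lowest located minimum, in electronic energy at ωB97X-D/def2-SVP//B3LYP-D3(BJ)/def2-SVP in the gas phase. Set against B3LYP-D3(BJ)/def2-SVP, ωB97X-D/def2-SVP//B3LYP-D3(BJ)/def2-SVP lowers the barrier, counted from the reactant at its lowest located minimum, by 1.5 kcal/mol; both barriers are in electronic energy in the gas phase.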